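`C/[CH:8]=[CH:3]\N[O:1][CH:9]=O`

Four atoms, C3, C8, C9 and O1, make up the ring of the reacting atoms at the saddle point of this step: `C/[CH:8]=[CH:3]\N[O:1][CH:9]=O>>C[C@H:8]([CH:9]=O)[C@H:3]1N[O:1]1`. The bonds that change in this step: a carbon-carbon bond forms, a carbon-oxygen bond forms, a carbon-oxygen bond breaks and a carbon-carbon double bond becomes a single bond; the members of its class, steps that start from one molecule, drawn from a public data set and recomputed here, share this pattern. The sorting looks at the changing bonds and at which of them share an atom, at nothing beyond in the molecule; the members hold up to 10 non-hydrogen atoms. The reactant, `C/[CH:8]=[CH:3]\N[O:1][CH:9]=O`, is a formate ester of an alkenyl hydroxylamine. Its carbon-carbon double bond joins C8 and C3. C8 bears a methyl group and one hydrogen; C3 bears one hydrogen and the nitrogen, and the drawing places the methyl group and the nitrogen cis across C3-C8. The nitrogen carries one hydrogen and a single bond to O1. O1 links the nitrogen to C9, the carbon of the formyl group, which bears one hydrogen and a carbonyl oxygen. In the step, C9-O1 breaks and C9-C8 forms, while C3-O1 forms and C3-C8 drops to a single bond. The product, `C[C@H:8]([CH:9]=O)[C@H:3]1N[O:1]1`, holds a new three-membered ring of C3, the nitrogen and O1, with one hydrogen and C8 on C3. C8 now bears the methyl group, one hydrogen, the formyl group and C3, and the drawing gives both C3 and C8 as stereocentres. Both barriers count from the minimum at the reactant end of the path, at B3LYP-D3(BJ)/def2-SVP in the gas phase, with geometries and harmonic frequencies of that level; in this class one molecule passes through the saddle point. Vibrations keep half a quantum each even at absolute zero: the zero-point energy; its change on the way to the saddle point goes into the barrier. For this step the calculation gives 69.7 kcal/mol in electronic energy and 68.3 kcal/mol with zero-point energy: its correction is -1.4 kcal/mol. Among 120 steps of this class the correction runs from -3.4 kcal/mol to -1.7 kcal/mol in four cases of five, with -2.5 kcal/mol as its median; the step told here lies over that range. For a further step of the class: its electronic barrier less 2.5 kcal/mol, margin 0.9 kcal/mol: enough in at least four of five counted steps. The rule's answer for this step is 67.2 kcal/mol, the calculated barrier 68.3 kcal/mol; they part by 1.1 kcal/mol: outside the margin.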